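Notes for later, on this step: `C[S:7]Cc1c(F)c(F)c(F)c(F)c1F.C[CH:1](C)[Cl:2]>>C[S@@+:7](Cc1c(F)c(F)c(F)c(F)c1F)[CH:1](C)C.[Cl-:2]`.

The forecaster thought of charge at once: two neutral molecules would become a cation and an anion, and that separation should make the step costly in free energy, even with a polar solvent around the ions.

As drawn, from left to right, this step is a bimolecular alkylation of a sulfide by an alkyl halide to a sulfonium salt.

Partner A is `C[S:7]Cc1c(F)c(F)c(F)c(F)c1F`, which bears S7, and partner B is `C[CH:1](C)[Cl:2]`, which bears C1 and Cl2.

Reading the drawing: S7 carries a methyl group and a pentafluorobenzyl group, and C1 carries two methyl groups, a hydrogen and Cl2. S7-C1 forms and C1-Cl2 breaks.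

The forecaster reasoned that the perfluorinated ring would pull electron density out of the sulfur lone pairs and make S7 a weaker nucleophile than the sulfur of a simple dialkyl sulfide. It reasoned that the two methyl groups on C1 should stand in the way of attack from the back, and that chloride would be only a moderate leaving group. The forecaster argued that two molecules combining should pay an entropy cost on top of this. The forecaster concluded that each of these effects should add to the barrier.

The forecaster expected the step to be uphill because neutral molecules become ions, and it reasoned that the transition state should therefore be late, lying toward the product side. The forecaster pictured C1-Cl2 well stretched and S7-C1 already fairly advanced at that point. It reasoned that the large sulfur should still keep the forming bond long in absolute terms.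

Now the calculation, which locates a saddle point with a single imaginary frequency of 294i cm-1. How long are the two changing bonds there?

The optimised structure has S7-C1 measuring 2.67 Å at the transition state; the forecast of 2.40 Å for S7-C1 was 0.27 Å too short. For the other bond, the path has C1-Cl2 measuring 1.86 Å at the reactant end of the path, and then C1-Cl2 measuring 2.63 Å at the transition state. The forecast of 2.50 Å for C1-Cl2 was 0.13 Å too short, which counts as a hit. The three reacting atoms make an angle S7-C1-Cl2 of 149° at the transition state.

How far have the two bonds come? One definition for that: by bond order is meant the Wiberg bond order in the IAO basis, by charge the IAO charge, at B3LYP-D3(BJ)/ma-def2-SVP (with p functions on hydrogen). The saddle point has an S7-C1 bond order of 0.30 at the transition state and a C1-Cl2 bond order of 0.28. S7-C1 has made 32% of its change in bond order, and C1-Cl2 has made 70% of its change in bond order. The two forming and breaking bonds have made 51% of their change in bond order on average. The blind forecast that the transition state would be late does not hold: this is a central transition state.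

On the electrons, the path has Cl2 with a charge of -0.22 e at the reactant end of the path, and then Cl2 with a charge of -0.78 e at the transition state. Counted by molecule, partner A has given up 0.24 e of charge at the transition state.

Now the energies, and one convention for them: energies are given in free energy (harmonic, 1 M) at B3LYP-D3(BJ)/def2-TZVP//B3LYP-D3(BJ)/ma-def2-SVP (with p functions on hydrogen) in a conductor-like polarizable continuum model of acetonitrile, unless something else is named, and a barrier is counted from the separated molecules; the geometries were optimised in that medium too.

What does the climb cost each partner? The electronic distortion energy of partner B at B3LYP-D3(BJ)/ma-def2-SVP (with p functions on hydrogen) in a conductor-like polarizable continuum model of acetonitrile, 25.7 kcal/mol, is larger than that of partner A, 0.9 kcal/mol. Against that stands an electronic interaction energy of -12.6 kcal/mol between the two distorted partners at the transition state at B3LYP-D3(BJ)/ma-def2-SVP (with p functions on hydrogen) in a conductor-like polarizable continuum model of acetonitrile. Next comes a barrier in electronic energy above the separated molecules at B3LYP-D3(BJ)/ma-def2-SVP (with p functions on hydrogen) in a conductor-like polarizable continuum model of acetonitrile that comes to 14.1 kcal/mol. On the medium, going from the gas phase to a conductor-like polarizable continuum model of acetonitrile at B3LYP-D3(BJ)/ma-def2-SVP (with p functions on hydrogen), both on the geometries optimised in a conductor-like polarizable continuum model of acetonitrile, in electronic energy, lowers the barrier, counted from the separated molecules, by 12.1 kcal/mol. For the two ends of the step, the calculation has a reaction energy in free energy (harmonic, 1 M) between the separate, relaxed molecules of the two sides at B3LYP-D3(BJ)/def2-TZVP//B3LYP-D3(BJ)/ma-def2-SVP (with p functions on hydrogen) in a conductor-like polarizable continuum model of acetonitrile that comes to 8.9 kcal/mol.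

Last, the free-energy barrier across the functionals. With the saddle point and the minima on both sides kept as optimised at B3LYP-D3(BJ)/ma-def2-SVP (with p functions on hydrogen), the barrier in free energy (harmonic, 1 M) above the separated molecules in a conductor-like polarizable continuum model of acetonitrile comes to 23.0 kcal/mol at B3LYP-D3(BJ)/ma-def2-SVP (with p functions on hydrogen), 35.0 kcal/mol at M06-2X/def2-TZVP, 31.7 kcal/mol at PBE0-D3(BJ)/def2-TZVP, 33.1 kcal/mol at ωB97M-V/def2-TZVP and 26.6 kcal/mol at B3LYP-D3(BJ)/def2-TZVP. The blind forecast of 30.0 kcal/mol for the barrier in free energy (harmonic, 1 M) above the separated molecules at B3LYP-D3(BJ)/def2-TZVP//B3LYP-D3(BJ)/ma-def2-SVP (with p functions on hydrogen) in a conductor-like polarizable continuum model of acetonitrile was 3.4 kcal/mol too high.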